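Start with the bonds: in `COC(=O)CC[S:1]C.N#C[CH2:7][Br:3]>>COC(=O)CC[S@+:1](C)[CH2:7]C#N.[Br-:3]`, S1-C7 has to form and C7-Br3 has to break. The step drawn here, read from left to right, is a bimolecular alkylation of a sulfide by an alkyl halide to a sulfonium salt.

Read the left side with me. S1 is a neutral sulfur carrying a methyl group and a two-carbon chain that ends in a methyl ester group. C7 is a methylene carbon with a cyano group on one side and Br3 on the other. Now the right side. S1 holds three carbon substituents and a formal positive charge, C7 is bonded to S1 and to the cyano group, and Br3 stands alone as bromide with a formal negative charge. What has changed overall? Two neutral molecules have become a cation and an anion, while the ester group and the cyano group are drawn the same on both sides.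

So what do you want to know about this step? How high is the saddle point between the two sides? Does that height stay put when you keep the geometries and change the level? What becomes of it when the surrounding medium is switched off? And where does the step end up?

You need a convention before you can quote any height: barriers are counted from the separated molecules; unless something else is named they are given in electronic energy, in a conductor-like polarizable continuum model of acetonitrile, at ωB97M-V/def2-TZVP//B3LYP-D3(BJ)/ma-def2-SVP (with p functions on hydrogen); the geometries were optimised in that medium too.

How high, then? For this saddle point the calculation finds a barrier in electronic energy above the separated molecules at ωB97M-V/def2-TZVP//B3LYP-D3(BJ)/ma-def2-SVP (with p functions on hydrogen) in a conductor-like polarizable continuum model of acetonitrile that comes to 17.4 kcal/mol.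

Is that the barrier? It is one correct way of quoting it. Keep the structures and change the level: the barrier in electronic energy above the separated molecules in a conductor-like polarizable continuum model of acetonitrile, always with the saddle point and the minima on both sides as optimised at B3LYP-D3(BJ)/ma-def2-SVP (with p functions on hydrogen), comes to 8.6 kcal/mol at B3LYP-D3(BJ)/ma-def2-SVP (with p functions on hydrogen), 8.7 kcal/mol at B3LYP-D3(BJ)/def2-TZVP, 16.3 kcal/mol at M06-2X/def2-TZVP and 17.4 kcal/mol at ωB97M-V/def2-TZVP.

Next, the surroundings. What does a continuum do to the climb? You have three cases to look at. Take the first of them: going from the gas phase to a conductor-like polarizable continuum model of dichloromethane at B3LYP-D3(BJ)/ma-def2-SVP (with p functions on hydrogen), both on the geometries optimised in a conductor-like polarizable continuum model of acetonitrile, in electronic energy, lowers the barrier, counted from the separated molecules, by 5.8 kcal/mol. Now the second: going from the gas phase to a conductor-like polarizable continuum model of acetonitrile at B3LYP-D3(BJ)/ma-def2-SVP (with p functions on hydrogen), both on the geometries optimised in a conductor-like polarizable continuum model of acetonitrile, in electronic energy, lowers the barrier, counted from the separated molecules, by 6.7 kcal/mol. And the third: going from the gas phase to a conductor-like polarizable continuum model of water at B3LYP-D3(BJ)/ma-def2-SVP (with p functions on hydrogen), both on the geometries optimised in a conductor-like polarizable continuum model of acetonitrile, in electronic energy, lowers the barrier, counted from the separated molecules, by 6.9 kcal/mol.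

Where does the step lead? The path closes with a reaction energy in electronic energy between the minima at the two ends of the path at B3LYP-D3(BJ)/ma-def2-SVP (with p functions on hydrogen) in a conductor-like polarizable continuum model of acetonitrile that comes to -7.0 kcal/mol. It also carries a reaction energy in electronic energy between the minima at the two ends of the path at ωB97M-V/def2-TZVP//B3LYP-D3(BJ)/ma-def2-SVP (with p functions on hydrogen) in a conductor-like polarizable continuum model of acetonitrile that comes to -7.6 kcal/mol.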